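`CO[C@@:9]1(CC#N)[CH:6]=[CH:8][C:3]1=O`

The question is which of four substituted four-membered ring ketones opens to its ketene over the lowest barrier, and which other computed quantity goes along with that barrier.

Each reactant carries two groups on C9: a methoxy group, which all four members share, and the group that varies. C9 is bonded to the carbonyl carbon C3 and to the alkene carbon C6, C6 is doubly bonded to C8, and C8 is bonded to C3. The reactants are thus four-membered rings that hold a ketone and one double bond. All four members undergo the same change. C3-C9 breaks, C3-C8 rises to a double bond, C6-C9 rises to a double bond, and C8-C6 drops to a single bond. One ring bond breaks, no new bond forms as drawn, and the ring becomes an open chain that ends in a ketene. C3 is the central carbon of that ketene, and C9 is an alkene carbon that still holds the methoxy group and the varied group. For the cyanomethyl member the whole change is `CO[C@@:9]1(CC#N)[CH:6]=[CH:8][C:3]1=O>>CO/[C:9](CC#N)=[CH:6]\[CH:8]=[C:3]=O`.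

What differs stands directly on C9, an end of the bond that breaks. The varied group itself is on none of the lists of changing bonds: every bond that changes lies in the ring. The four members fall into two pairs by the atom attached to C9. Two groups reach C9 through a methylene carbon. In the cyanomethyl member, `CO[C@@:9]1(CC#N)[CH:6]=[CH:8][C:3]1=O`, that methylene bears a cyano group, and in the (trimethylsilyl)methyl member, `CO[C@@:9]1(C[Si](C)(C)C)[CH:6]=[CH:8][C:3]1=O`, it bears a silicon atom with three methyl groups. The other two groups reach C9 through a carbon that bears one hydrogen and two carbons of its own. In the cyclopropyl member, `CO[C@@]1(C2CC2)C=CC1=O`, those two carbons are joined to each other in a three-membered ring; in the isopropyl member, `CO[C@@]1(C(C)C)C=CC1=O`, they are two separate methyl groups.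

What should this variation do to the barrier? The forecaster reasoned that C9 would acquire some positive character as its bond to C3 stretched. The forecaster argued that the methoxy group would feed that centre. It reasoned that any group donating further into that region should lower the barrier, and that any group pulling density away should raise it. The (trimethylsilyl)methyl group was expected to be the best donor of the four, with its carbon-silicon bond able to align with the emerging orbital on C9. The forecaster judged that the cyclopropyl group would help through its bent ring bonds and that this help would be smaller than that of the (trimethylsilyl)methyl group. The isopropyl group was expected to give a middling barrier. The cyanomethyl group was expected to drain density from C9 through its cyano group, and it should therefore have the highest barrier. The forecaster concluded that the barriers would rise in the order (trimethylsilyl)methyl, cyclopropyl, isopropyl, cyanomethyl.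

Now the computed energies. Unless something else is named, an energy here is an electronic energy at ωB97M-V/def2-TZVP on geometries from B3LYP-D3(BJ)/def2-SVP in the gas phase, and a barrier is counted from the reactant at its lowest located minimum. Turning to the four barriers, the blind forecast that the barriers would rise in the order the (trimethylsilyl)methyl member, the cyclopropyl member, the isopropyl member and the cyanomethyl member holds as far as the calculation tells them apart: in rising order of the barrier in electronic energy above the reactant at its lowest located minimum at ωB97M-V/def2-TZVP//B3LYP-D3(BJ)/def2-SVP in the gas phase: the (trimethylsilyl)methyl member, 34.7 kcal/mol, and the cyclopropyl member, 35.1 kcal/mol, about the same; the cyanomethyl member, 36.3 kcal/mol, and the isopropyl member, 36.4 kcal/mol, about the same. Across these members the calculation gives a range of 1.7 kcal/mol between the lowest and the highest value of the barrier in electronic energy above the reactant at its lowest located minimum at ωB97M-V/def2-TZVP//B3LYP-D3(BJ)/def2-SVP in the gas phase in the series. The same members also show a range of 2.4 kcal/mol between the lowest and the highest value of the barrier in electronic energy above the reactant at its lowest located minimum at B3LYP-D3(BJ)/def2-SVP in the gas phase in the series.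

Which quantity changes from member to member along with the barrier? The reaction energy comes up for inspection here. For the four openings, in rising order of the reaction energy in electronic energy between the separate, relaxed molecules of the two sides at ωB97M-V/def2-TZVP//B3LYP-D3(BJ)/def2-SVP in the gas phase: the (trimethylsilyl)methyl member, -6.4 kcal/mol, and the cyclopropyl member, -6.1 kcal/mol, about the same; the isopropyl member, -5.0 kcal/mol, and the cyanomethyl member, -4.8 kcal/mol, about the same. Does the reaction energy go along with the barrier here?

Among the four members, in every pair that differs in both, the lower barrier in electronic energy above the reactant at its lowest located minimum at ωB97M-V/def2-TZVP//B3LYP-D3(BJ)/def2-SVP in the gas phase goes with the lower reaction energy between the separate, relaxed molecules of the two sides.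

Next comes the length of the breaking bond at the transition state. The optimised structures have a C3-C9 distance of 2.13 Å at the transition state of the (trimethylsilyl)methyl member and a C3-C9 distance of 2.11 Å at the transition state of the cyclopropyl member. The other pair has a C3-C9 distance of 2.11 Å at the transition state of the cyanomethyl member and a C3-C9 distance of 2.11 Å at the transition state of the isopropyl member.

The bond orders are of Wiberg's kind, in the IAO basis, at B3LYP-D3(BJ)/def2-SVP. With these, how far has that bond come at the saddle point? In the pair with a methylene carbon on C9, C3-C9 has made 58% of its change in bond order at the transition state of the cyanomethyl member, and C3-C9 has made 58% of its change in bond order at the transition state of the (trimethylsilyl)methyl member. In the pair with a branched carbon on C9, C3-C9 has made 58% of its change in bond order at the transition state of the cyclopropyl member, and C3-C9 has made 58% of its change in bond order at the transition state of the isopropyl member. On the place of the saddle point along the path, the transition state is central in all four members.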